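`CO[C@@:4]12[CH:11]=[CH:9][C@@H:5]([C:10](=O)[O:6]1)[CH:2]=[C:8]2C(F)(F)F>>CO[c:4]1[cH:11][cH:9][cH:5][cH:2][c:8]1C(F)(F)F.O=[C:10]=[O:6]`

`O=[C:10]1[C@H:5]2[CH:9]=[CH:11][C@@:4](C(F)(F)F)([O:6]1)[C:8](C(F)(F)F)=[CH:2]2>>O=[C:10]=[O:6].FC(F)(F)[c:4]1[cH:11][cH:9][cH:5][cH:2][c:8]1C(F)(F)F`

As drawn, from left to right, either reaction is a retro-Diels-Alder loss of carbon dioxide from the bicyclic adduct of a 2-pyrone and an alkyne.

The single change between the two structures is the group on C4: a methoxy group in the methoxy member, a trifluoromethyl group in the trifluoromethyl member. All other atoms of the two reactants are common to both. Each reactant is a bicyclic framework in which two bridgehead carbons, C4 and C5, are joined by three bridges of two atoms each. One bridge holds the double bond between C9 and C11. A second holds the double bond between C2 and C8, and C8, bound to C4, carries a trifluoromethyl group in both members. The third bridge is an ester link: C10, which bears the carbonyl oxygen, is bound to C5, and the ring oxygen O6 is bound to C4. Two bonds break, C5-C10 and C4-O6, and no bond forms as drawn. The varied group stands directly on C4, one end of the breaking bond C4-O6. The bridge of C10 and O6 departs as carbon dioxide. The six carbons C4, C11, C9, C5, C2 and C8 remain as the ring of the other product, a benzene. In the methoxy member this benzene bears a methoxy group and a trifluoromethyl group on neighbouring carbons; in the trifluoromethyl member it bears two trifluoromethyl groups on those carbons.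

Which barrier is the lower is said only for gaps over 1.0 kcal/mol; the level and the medium stay the same throughout: B3LYP-D3(BJ)/def2-SVP, in the gas phase; one set of geometries, from B3LYP-D3(BJ)/def2-SVP, serves both kinds of energy, and the harmonic frequencies come from there too; for either member a barrier is the height above the reactant at its lowest located minimum; zero-point-corrected means that the zero-point energy of the harmonic vibrations is added to the electronic energy.

In electronic energy the barrier is 7.0 kcal/mol for the methoxy member and 15.8 kcal/mol for the trifluoromethyl member: the methoxy member has the lower barrier, by 8.8 kcal/mol.

For the methoxy member the barrier in the zero-point-corrected energy is 6.0 kcal/mol, for the trifluoromethyl member it is 14.2 kcal/mol, a gap of 8.2 kcal/mol with the methoxy member as the lower.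

Going from electronic energy to the zero-point-corrected energy, the barrier of the methoxy member moves by -1.0 kcal/mol, that of the trifluoromethyl member by -1.6 kcal/mol; with its sign, as the trifluoromethyl member's barrier less the methoxy member's, the gap reads +8.8 kcal/mol and then +8.2 kcal/mol: a move of 0.6 kcal/mol.

Across 329 counted pairs of 247 reactions in this class, a gap moves by 0.1 kcal/mol in the median where a barrier moves by 1.7 kcal/mol (sizes alone), and by 0.2 kcal/mol or less in eight pairs of ten; of the 129 pairs with a called gap in electronic energy the order is the same in the zero-point-corrected energy for 123, the other way round for none and too close to call for 6; the class's count takes in this pair too.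

Where a further pair of the class comes in, what the gap is in electronic energy serves as the estimate in the zero-point-corrected energy, and eight of ten stay within 0.2 kcal/mol of that; a single barrier is another matter: its median move, 1.7 kcal/mol, is at least twice the gap's, 0.1 kcal/mol; the 0.2 kcal/mol comes from the spread of the gaps' moves and says nothing of the error of the harmonic treatment.

Worked on this pair: a move of 0.6 kcal/mol, beyond the allowance of 0.2 kcal/mol; the methoxy member has the lower barrier in electronic energy and in the zero-point-corrected energy alike: the order holds.

How often such an estimate holds was counted on some computed cases of the class; for further cases it may hold less often.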